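`Clc1cc(Cl)c[n:5]c1.Clc1ccc([C:9](=[O:3])[O:8][OH:7])cc1`

Bonds to keep straight: N5-O7 forms, H7-O3 forms, O7-H7 breaks and O7-O8 breaks, all in this drawing: `Clc1cc(Cl)c[n:5]c1.Clc1ccc([C:9](=[O:3])[O:8][OH:7])cc1>>Clc1cc(Cl)c[n+:5]([O-:7])c1.Clc1ccc([C:9]([OH:3])=[O:8])cc1`. As drawn, from left to right, this step is an oxidation of a pyridine at nitrogen to its N-oxide by a peracid.

Left side, the pyridine: a six-membered ring with N5 as its one nitrogen and a chlorine on each of the two ring carbons meta to N5. The two carbons flanking N5 each carry a hydrogen, and N5 has no substituent and no formal charge. Left side, the peracid: a benzene ring with chlorine para to the ring carbon that holds C9. C9 has a double bond to O3 and a single bond to O8. O8 is joined to O7, and O7 carries H7, making a chain of two oxygens that ends in hydrogen.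

Right side, the oxidised pyridine: O7 has passed from O8 to N5 and is bonded to nothing else. N5 carries a formal plus charge and O7 a formal minus charge. Right side, the second product: a benzoic acid with its chlorine para to the ring carbon that holds C9. H7 has passed from O7 to O3, and O3 is now the hydroxyl oxygen. C9-O3 drops to a single bond. O8-C9 rises to a double bond, and O8 is now the carbonyl oxygen. The peracid holds three oxygens in its functional group and the acid holds two; the missing one is O7, on N5.

All energies are electronic energies in the gas phase; a reaction energy is the difference between the separate, relaxed molecules of the two sides; the geometries come from B3LYP-D3(BJ)/def2-SVP and stay the same at both levels. At B3LYP-D3(BJ)/def2-SVP this step's reaction energy is -24.0 kcal/mol; at B3LYP-D3(BJ)/def2-TZVP it is -23.0 kcal/mol: the reaction energy shifts by +1.0 kcal/mol. Among the 58 steps counted for this class, the median shift is +1.0 kcal/mol, with eight of ten between +0.8 kcal/mol and +1.5 kcal/mol; this step is not among those counted; it lies inside that span. For a further step in this class, add 1.0 kcal/mol to its reaction energy at B3LYP-D3(BJ)/def2-SVP to estimate the one at B3LYP-D3(BJ)/def2-TZVP, usually to within 0.5 kcal/mol, that span's farthest reach from its median; the margin tells how well the one level can stand in for the other in this class, not how accurate either is. Worked on this step, -24.0 kcal/mol plus 1.0 kcal/mol makes -23.0 kcal/mol: the value at B3LYP-D3(BJ)/def2-TZVP, to the tenth; the rule aside, 1.0 kcal/mol separates the value at B3LYP-D3(BJ)/def2-SVP from the value at B3LYP-D3(BJ)/def2-TZVP.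

How often such an estimate holds was counted on some computed cases of the class; for further cases it may hold less often.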